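Question: how does `C[C@@H:9]([OH:4])CC=O` give up dihydrogen to become `CC(=O)CC=O`, how high is the barrier, and what does the transition state look like?

On seeing the structures, the forecaster pictured a single elimination in which the two hydrogen atoms would leave as a pair across a tight ring. As drawn, C9 carries H9 and the hydroxyl oxygen O4, and O4 carries H4. C9-H9 breaks, O4-H4 breaks, H9-H4 forms, and C9-O4 rises to a double bond. The reacting atoms C9, O4, H4 and H9 make up a ring of four atoms at the transition state. The methyl group on C9 and the arm that ends in the aldehyde group change no bond in this step.

The forecaster reasoned that a ring this small should give poor overlap between the orbitals involved. It reasoned that the hydrogen leaving carbon would be hydride-like and the hydroxyl hydrogen proton-like, and that the two would have to meet at a small angle. The forecaster concluded that the intrinsic barrier should be very large, and it thought that the alkyl groups on C9 would bring only slight relief. For the geometry, the forecaster expected both breaking bonds to be stretched considerably. It expected the bond from carbon to hydrogen to be stretched further than the bond from oxygen to hydrogen, because it judged the former to be the more polarizable of the two. The forecaster argued that this pattern of stretching would put the saddle point past the midpoint of the path, so it expected a late transition state.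

Now the calculation, beginning with the geometry of the ring. The starting alcohol has C9-H9 measuring 1.11 Å at the reactant end of the path and O4-H4 measuring 0.97 Å. At the saddle point the optimised structure shows C9-H9 measuring 1.52 Å at the transition state. For this carbon-hydrogen distance, the forecast of 1.55 Å for C9-H9 is 0.03 Å longer than the calculated value and counts as a hit. The hydroxyl bond of the same structure appears as O4-H4 measuring 1.35 Å. The forecast of 1.32 Å for O4-H4 is 0.03 Å shorter than the calculated value and counts as a hit. The two hydrogen atoms are found with H9-H4 measuring 1.02 Å, to be set beside H9-H4 measuring 0.76 Å at the product end of the path.

The next question is how high the ring of four atoms lies above the alcohol. A word on the convention: what follows is electronic energy at ωB97M-V/def2-TZVP on geometries from B3LYP-D3(BJ)/def2-SVP in the gas phase wherever nothing else is named, with each barrier counted from the minimum at the reactant end of the path. The climb to the saddle point is a barrier in electronic energy above the minimum at the reactant end of the path at ωB97M-V/def2-TZVP//B3LYP-D3(BJ)/def2-SVP in the gas phase that comes to 87.9 kcal/mol. On the height, the blind forecast of 84.0 kcal/mol for the barrier in electronic energy above the minimum at the reactant end of the path at ωB97M-V/def2-TZVP//B3LYP-D3(BJ)/def2-SVP in the gas phase lies 3.9 kcal/mol under the calculated value. The step as a whole comes with a 20.2 kcal/mol reaction energy in electronic energy between the minima at the two ends of the path at ωB97M-V/def2-TZVP//B3LYP-D3(BJ)/def2-SVP in the gas phase.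

What remains is the question of how far each bond has come when the top is reached. Here charges are IAO charges and bond orders are Wiberg bond orders in the IAO basis, at B3LYP-D3(BJ)/def2-SVP. Computed for the two breaking bonds, C9-H9 has made 62% of its change in bond order at the transition state, and O4-H4 has made 76% of its change in bond order. For the new bond between the hydrogen atoms, H9-H4 has made 28% of its change in bond order. The corresponding bond orders are a bond order of 0.35 for C9-H9, a bond order of 0.21 for O4-H4 and a bond order of 0.28 for H9-H4. The carbon-oxygen link of the ring has a bond order of 1.14 for C9-O4. Across the ring, on average the three forming and breaking bonds stand at 55% of their change in bond order, and the analysis assigns a synchronicity of 0.75 at the transition state. As to the course of the path, the path runs in one stage. Regarding the place of the saddle point along that path, the blind forecast that the transition state would be late does not hold: the saddle point is central.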